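I start with the ring of five reacting atoms at the saddle point, and the step as drawn gives me its members: `[N-:6]=[N+:9]=[O:2].CC(=O)N[C:5](C)=[CH2:4]>>CC(=O)N[C@:5]1(C)[N:6]=[N:9][O:2][CH2:4]1`. As drawn, from left to right, this step is a 1,3-dipolar cycloaddition of nitrous oxide to an alkene. I go round the ring by its labels: O2, N9, N6, C5, C4. Two bonds form, O2-C4 and N6-C5. The alkene bond C4-C5 drops to a single bond. O2-N9 drops to a single bond as well. C5 carries a methyl group and the nitrogen of the amide group. C4 is a methylene end.

Now I fix the structures. The saddle point and the minima on both sides were optimised at B3LYP-D3(BJ)/def2-SVP. Every other level here is a single point on those structures. How high is the barrier at the level of the geometry? How far does that number differ from level to level? And what does the reaction energy come to at each one?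

The level is B3LYP-D3(BJ)/def2-SVP in the gas phase, the energies are given in electronic energy and a barrier is counted from the complex of the two partners, unless something else is named. The calculation gives a 32.3 kcal/mol barrier at B3LYP-D3(BJ)/def2-SVP in the gas phase, in electronic energy, above the complex of the two partners. The two ends of the step carry a reaction energy of 1.2 kcal/mol at B3LYP-D3(BJ)/def2-SVP in the gas phase, in electronic energy, between the minima at the two ends of the path. I take that pair as my reference and change one thing at a time.

First I keep the basis set and leave out the dispersion term. What stands at the saddle point now? I get a 34.0 kcal/mol barrier at B3LYP/def2-SVP//B3LYP-D3(BJ)/def2-SVP in the gas phase, in electronic energy, above the complex of the two partners. For the two ends I get a reaction energy of 2.6 kcal/mol at B3LYP/def2-SVP//B3LYP-D3(BJ)/def2-SVP in the gas phase, in electronic energy, between the minima at the two ends of the path. Going from B3LYP-D3(BJ)/def2-SVP to B3LYP/def2-SVP//B3LYP-D3(BJ)/def2-SVP, in electronic energy in the gas phase, raises the barrier, counted from the complex of the two partners, by 1.7 kcal/mol.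

Next I change the basis set, with the dispersion term still left out. What does this level give? This one brings a 31.5 kcal/mol barrier at B3LYP/6-31G(d)//B3LYP-D3(BJ)/def2-SVP in the gas phase, in electronic energy, above the complex of the two partners. The ends of the path come with a reaction energy of -2.4 kcal/mol at B3LYP/6-31G(d)//B3LYP-D3(BJ)/def2-SVP in the gas phase, in electronic energy, between the minima at the two ends of the path. Going from B3LYP-D3(BJ)/def2-SVP to B3LYP/6-31G(d)//B3LYP-D3(BJ)/def2-SVP, in electronic energy in the gas phase, moves the barrier, counted from the complex of the two partners, by 0.8 kcal/mol: the two values count as about the same.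

Now I put the dispersion term back and take another basis set. Which number belongs to this level? I write down a 34.1 kcal/mol barrier at B3LYP-D3(BJ)/def2-TZVP//B3LYP-D3(BJ)/def2-SVP in the gas phase, in electronic energy, above the complex of the two partners. Beside it goes a reaction energy of 3.2 kcal/mol at B3LYP-D3(BJ)/def2-TZVP//B3LYP-D3(BJ)/def2-SVP in the gas phase, in electronic energy, between the minima at the two ends of the path. Going from B3LYP-D3(BJ)/def2-SVP to B3LYP-D3(BJ)/def2-TZVP//B3LYP-D3(BJ)/def2-SVP, in electronic energy in the gas phase, raises the barrier, counted from the complex of the two partners, by 1.8 kcal/mol.

One level remains, with a different functional and a basis set of its own. What does it give for the same saddle point? Here I find a 36.0 kcal/mol barrier at ωB97X-D/6-311+G(d,p)//B3LYP-D3(BJ)/def2-SVP in the gas phase, in electronic energy, above the complex of the two partners. With it stands a reaction energy of -4.2 kcal/mol at ωB97X-D/6-311+G(d,p)//B3LYP-D3(BJ)/def2-SVP in the gas phase, in electronic energy, between the minima at the two ends of the path. Going from B3LYP-D3(BJ)/def2-SVP to ωB97X-D/6-311+G(d,p)//B3LYP-D3(BJ)/def2-SVP, in electronic energy in the gas phase, raises the barrier, counted from the complex of the two partners, by 3.7 kcal/mol.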